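`C[C@@H:1]([O:8]O)[C@H:2](O)[C:7](N)=O`

Let us start with what sits where on the board. C1 carries a methyl group and a hydroperoxide group, bound through O8, whose outer oxygen bears the hydrogen. Its neighbour C2 carries a hydroxyl group and the amide carbon C7, and C7 bears the carbonyl oxygen and the amino group. Written out in full, the step we want to think through is `C[C@@H:1]([O:8]O)[C@H:2](O)[C:7](N)=O>>C/[CH:1]=[CH:2]\O.N[C:7](=O)[O:8]O`. On the right of the arrow, `C/[CH:1]=[CH:2]\O` keeps the methyl group on C1 and the hydroxyl group on C2, and `N[C:7](=O)[O:8]O` holds C7 with its amino group, its carbonyl oxygen and O8 with the outer oxygen still attached.

So we can list the changes from the drawing alone. C7-O8 forms, C2-C7 breaks, C1-O8 breaks, and C2-C1 rises to a double bond. At the transition state the reacting atoms form a ring of four atoms, namely O8, C1, C2 and C7.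

What should such a step do? The forecaster reasoned that the carbonyl on C7 would act as the electrophile and that O8 would be the nucleophile. It expected attack of O8 on C7 to be the opening move. C7 would then have to shed a neighbour, and the forecaster expected C2-C7 to loosen before C1-O8. The forecaster argued that C2-C7 would go sooner because the hydroxyl on C2 could feed a vacancy developing there, a mistaken premise, since after such an attack C2 would leave with the bonding pair and have no vacancy. It reasoned that C1 would be a poor site for charge and that C1-O8 would let go only once the pi bond between C1 and C2 could form. The forecaster concluded that the path would run in two stages, with oxygen attack and carbon-carbon cleavage preceding carbon-oxygen cleavage. It reasoned that poor orbital alignment in the four-center arrangement would weigh on the barrier, and it thought the lack of any proton relay would add to that. It expected a central transition state, with the attack advanced and C1-O8 still present.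

Now we leave the drawing and walk the path from the reactant end. What follows is electronic energy at B3LYP-D3(BJ)/def2-SVP in the gas phase wherever nothing else is named, with each barrier counted from the minimum at the reactant end of the path. Bond orders are Wiberg bond orders in the IAO basis. There are three bonds to keep our eyes on, the one forming at C7 and the two that break.

Our opening stop lies on the climb, and we look at all three bonds at once. In the calculation, 24% into the stretch of the path in which the bonds change, the electronic energy at B3LYP-D3(BJ)/def2-SVP in the gas phase stands at 38.7 kcal/mol above the minimum at the reactant end of the path; C7-O8 is 1.88 Å long (bond order 0.28), C2-C7 is 1.58 Å long (0.88), C1-O8 is 1.71 Å long (0.73).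

Where does the transition state lie? The transition state comes at 56% of the stretch of the path in which the bonds change. The blind forecast that the transition state would be central holds: judged by how far the bond changes have come, the transition state is central.

And how high is that top? The calculation finds a barrier in electronic energy above the minimum at the reactant end of the path at B3LYP-D3(BJ)/def2-SVP in the gas phase that comes to 63.6 kcal/mol. Beside it stands a barrier in electronic energy above the minimum at the reactant end of the path at ωB97M-V/def2-TZVP//B3LYP-D3(BJ)/def2-SVP in the gas phase that comes to 65.8 kcal/mol. The blind forecast of 48.0 kcal/mol for the barrier in electronic energy above the minimum at the reactant end of the path at B3LYP-D3(BJ)/def2-SVP in the gas phase was 15.6 kcal/mol too low.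

Next we set the three bonds against one another, each by its own midpoint. C7-O8 reaches half of its change at 45% of the stretch of the path in which the bonds change, and C1-O8 reaches half of its change at 45% of that stretch. C2-C7 reaches half of its change at 58% of that stretch. Then we look at the transition state itself. C7-O8 is further along than C2-C7 at the transition state, and at the transition state, C2-C7 is less advanced than C1-O8.

What can we write on the board about the sequence of the two breaking bonds? The blind forecast that C2-C7 would change before C1-O8 along the path has the numbers leaning against it: they put C1-O8 ahead, though not by enough on every measure for a firm call.

And how many stages does the path have? The forecast that the path would run in two stages does not hold: the path runs in one stage.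

We have one more stop beyond the transition state, and again we look at the same three bonds. On the calculated path, 100% into the stretch of the path in which the bonds change, the electronic energy at B3LYP-D3(BJ)/def2-SVP in the gas phase stands at 29.9 kcal/mol above the minimum at the reactant end of the path; C7-O8 is 1.39 Å long (bond order 0.95), C2-C7 is 2.55 Å long (0.03), C1-O8 is 2.44 Å long (0.01).

At 100% of that stretch the path is not yet at its end: the energy there lies 26.7 kcal/mol above the minimum at the product end of the path. Finally we have a reaction energy in electronic energy between the minima at the two ends of the path at B3LYP-D3(BJ)/def2-SVP in the gas phase that comes to 3.2 kcal/mol.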